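Read the drawn structures before any number. One partner, `[CH:9]#[N+:4][NH-:6]`, is a chain of three heavy atoms: C9 bears one hydrogen, N4 in the middle carries the formal positive charge, and N6 at the other end bears one hydrogen and the formal negative charge. The other partner, `[CH2:7]=[CH:2]C1CCC1`, is a terminal alkene. C7 is the methylene end, and C2 carries one hydrogen and the cyclobutyl ring. In the product `[CH:9]1=[N:4][NH:6][C@@H:2](C2CCC2)[CH2:7]1` two new bonds appear: C9-C7 forms and N6-C2 forms. C7-C2 drops to a single bond, and C9-N4 drops from a triple to a double bond. The reacting atoms form a ring of five atoms at the transition state.

The forecaster reasoned that the cyclobutyl group is a plain alkyl group and would do nothing to ease the approach by polarising the alkene. It thought that the three-atom partner, lacking any stabilising aryl group, should be high in energy and should bend readily. The forecaster concluded that trading pi bonds for two sigma bonds should release a great deal of energy.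

Now the energies, and first the convention: what follows is electronic energy at ωB97M-V/def2-TZVP on geometries from B3LYP-D3(BJ)/def2-SVP in the gas phase wherever nothing else is named, with each barrier counted from the separated molecules. For the climb to the saddle point the calculation gives a 7.3 kcal/mol barrier in electronic energy above the separated molecules at ωB97M-V/def2-TZVP//B3LYP-D3(BJ)/def2-SVP in the gas phase. On that height, the blind forecast of 11.0 kcal/mol for the barrier in electronic energy above the separated molecules at ωB97M-V/def2-TZVP//B3LYP-D3(BJ)/def2-SVP in the gas phase was 3.7 kcal/mol too high. Across the whole step the result is a reaction energy of -69.1 kcal/mol in electronic energy between the separate, relaxed molecules of the two sides at ωB97M-V/def2-TZVP//B3LYP-D3(BJ)/def2-SVP in the gas phase. The blind forecast of -52.0 kcal/mol for the reaction energy in electronic energy between the separate, relaxed molecules of the two sides at ωB97M-V/def2-TZVP//B3LYP-D3(BJ)/def2-SVP in the gas phase was 17.1 kcal/mol too high.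

The same saddle point can be quoted in other kinds of energy. With zero-point energy it becomes an 8.6 kcal/mol barrier in electronic energy with zero-point energy above the separated molecules at ωB97M-V/def2-TZVP//B3LYP-D3(BJ)/def2-SVP in the gas phase, and as enthalpy an 8.0 kcal/mol barrier in enthalpy above the separated molecules at ωB97M-V/def2-TZVP//B3LYP-D3(BJ)/def2-SVP in the gas phase. The free energy comes out as a 20.0 kcal/mol barrier in free energy (harmonic, 1 atm) above the separated molecules at ωB97M-V/def2-TZVP//B3LYP-D3(BJ)/def2-SVP in the gas phase. The treatment of low modes after Grimme gives each vibration an entropy between that of a harmonic oscillator and that of a free rotor, closer to the rotor the softer the vibration, while zero-point energy and enthalpy stay harmonic. Handled that way, the saddle point stands at a 20.4 kcal/mol barrier in free energy (low modes after Grimme, 1 atm) above the separated molecules at ωB97M-V/def2-TZVP//B3LYP-D3(BJ)/def2-SVP in the gas phase. Changing the standard state of the harmonic value leaves an 18.1 kcal/mol barrier in free energy (harmonic, 1 M) above the separated molecules at ωB97M-V/def2-TZVP//B3LYP-D3(BJ)/def2-SVP in the gas phase.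

What remains is the starting point of the count. The two partners form a complex on their way in, and from there the calculation finds an 11.9 kcal/mol barrier in electronic energy above the complex of the two partners at ωB97M-V/def2-TZVP//B3LYP-D3(BJ)/def2-SVP in the gas phase.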